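Let us start with what is drawn. In `F[C:9](=[CH2:8])[CH:6]=[O:5]` the fluorine sits on C9, which carries the methylene end C8 on one side and the formyl carbon C6 with its oxygen O5 on the other. In `C1C[CH:2]=[CH:4]O1` the ring oxygen is bonded to C4, and C2 is bonded to a ring methylene. Two bonds form, C8-C4 and O5-C2. C9-C6 rises to a double bond, while C8-C9, C6-O5 and C4-C2 each drop to a single bond. The product is `FC1=CO[C@@H]2CCO[C@@H]2C1`. The reacting atoms form a ring of six atoms at the endo transition state.

What would one expect from the structures alone? The forecaster reasoned that the fluorine and the carbonyl group leave the four-atom partner poor in electrons, and that the ring oxygen makes the other partner rich in them. It reasoned that this pairing should bring the barrier down. For the reaction energy the forecaster argued that trading two pi bonds for two sigma bonds should pay, but that giving up the carbonyl pi bond and building the fused bicycle should take some of it back.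

Now we need a convention: the level is ωB97M-V/def2-TZVP//B3LYP-D3(BJ)/def2-SVP in the gas phase and the energies are given in electronic energy, unless something else is named; a barrier is counted from the separated molecules. With that fixed, the saddle point has a barrier in electronic energy above the separated molecules at ωB97M-V/def2-TZVP//B3LYP-D3(BJ)/def2-SVP in the gas phase that comes to 27.9 kcal/mol. On the height of the climb, the blind forecast of 16.0 kcal/mol for the barrier in electronic energy above the separated molecules at ωB97M-V/def2-TZVP//B3LYP-D3(BJ)/def2-SVP in the gas phase lies 11.9 kcal/mol under the calculated value. The two sides are linked by a -29.5 kcal/mol reaction energy in electronic energy between the separate, relaxed molecules of the two sides at ωB97M-V/def2-TZVP//B3LYP-D3(BJ)/def2-SVP in the gas phase. The blind forecast of -18.0 kcal/mol for the reaction energy in electronic energy between the separate, relaxed molecules of the two sides at ωB97M-V/def2-TZVP//B3LYP-D3(BJ)/def2-SVP in the gas phase lies 11.5 kcal/mol over the calculated value.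

We now walk through the kinds of energy. With the vibrations at rest included, going from electronic energy to electronic energy with zero-point energy at B3LYP-D3(BJ)/def2-SVP in the gas phase raises the barrier, counted from the separated molecules, by 1.6 kcal/mol. The enthalpy of activation is the difference in heat content, thermal terms included, between the transition state and the chosen starting point. For this step going from electronic energy to enthalpy at B3LYP-D3(BJ)/def2-SVP in the gas phase moves the barrier, counted from the separated molecules, by 0.7 kcal/mol, which counts as about the same. Free energy is the next rung, and going from electronic energy to free energy (harmonic, 1 atm) at B3LYP-D3(BJ)/def2-SVP in the gas phase raises the barrier, counted from the separated molecules, by 14.8 kcal/mol. Treating the low modes after Grimme and moving the standard state, we arrive at a barrier in free energy (low modes after Grimme, 1 M) above the separated molecules at ωB97M-V/def2-TZVP//B3LYP-D3(BJ)/def2-SVP in the gas phase that comes to 41.1 kcal/mol.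

From where do we count? The partners can form a complex, and from it the same saddle point shows a barrier in electronic energy above the complex of the two partners at ωB97M-V/def2-TZVP//B3LYP-D3(BJ)/def2-SVP in the gas phase that comes to 33.9 kcal/mol.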